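Let us start with the ring of atoms in which the bonds change. Trace it with me in `Fc1cc(F)cc([C:1]([CH2:3][CH2:9][CH:2]=[CH2:5])=[CH2:4])c1`: C1, C3, C9, C2, C5, C4, six carbons, and in the calculation they close to a ring of six atoms with a boat shape at the saddle point. What does each bond do? C9-C3 breaks. C5-C4 forms. C3-C1 rises to a double bond, and C2-C9 rises to a double bond as well. C1-C4 drops to a single bond, and C5-C2 drops to a single bond. The difluorophenyl group stays on C1 throughout.

Now look at what comes out: `Fc1cc(F)cc([C:1](=[CH2:3])[CH2:4][CH2:5][CH:2]=[CH2:9])c1`. Strip the labels and you get `C=CCCC(=C)c1cc(F)cc(F)c1`, the same molecule you started with. Only the labels tell you that anything happened.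

So here are the questions for today. How high is the barrier of this step? From which starting point is it counted? What does each level of theory give on the same geometries? And what does a solvent model do to the number?

Before any energy, you need the convention. In what follows, unless something else is named, an energy here is an electronic energy at ωB97M-V/def2-TZVP on geometries from B3LYP-D3(BJ)/def2-SVP in the gas phase, and a barrier is counted from the reactant at its lowest located minimum.

With that settled, how high is the climb? For this saddle point the computed answer is a barrier of 43.8 kcal/mol in electronic energy above the reactant at its lowest located minimum at ωB97M-V/def2-TZVP//B3LYP-D3(BJ)/def2-SVP in the gas phase.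

Is there another starting point for the count? Yes, you can walk back along the path from the saddle point to the minimum where it ends. Counted from there, you have a barrier of 43.8 kcal/mol in electronic energy above the minimum at the reactant end of the path at ωB97M-V/def2-TZVP//B3LYP-D3(BJ)/def2-SVP in the gas phase.

Next comes the level of theory. You freeze the geometries and change only the method used for the energy. Side by side, keeping the structures of the saddle point and of the minima on both sides as B3LYP-D3(BJ)/def2-SVP gave them, the barrier in electronic energy above the reactant at its lowest located minimum in the gas phase is 37.5 kcal/mol at B3LYP-D3(BJ)/def2-SVP, 37.1 kcal/mol at B3LYP-D3(BJ)/6-31G(d), 38.9 kcal/mol at PBE0-D3(BJ)/def2-TZVP and 43.8 kcal/mol at ωB97M-V/def2-TZVP.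

How do these stand against the geometry's own level? Take the other small basis to begin with: going from B3LYP-D3(BJ)/def2-SVP to B3LYP-D3(BJ)/6-31G(d)//B3LYP-D3(BJ)/def2-SVP, in electronic energy in the gas phase, moves the barrier, counted from the reactant at its lowest located minimum, by 0.4 kcal/mol, which counts as about the same. Then the other functional: going from B3LYP-D3(BJ)/def2-SVP to PBE0-D3(BJ)/def2-TZVP//B3LYP-D3(BJ)/def2-SVP, in electronic energy in the gas phase, raises the barrier, counted from the reactant at its lowest located minimum, by 1.4 kcal/mol.

Last, the medium. You have two solvents, each described by two continuum models. Begin with toluene: going from the gas phase to a conductor-like polarizable continuum model of toluene at B3LYP-D3(BJ)/def2-SVP, in electronic energy, moves the barrier, counted from the reactant at its lowest located minimum, by 0.1 kcal/mol, which counts as about the same. With the second model of the same solvent, going from the gas phase to the SMD (solvation model based on density) continuum model of toluene at B3LYP-D3(BJ)/def2-SVP, in electronic energy, moves the barrier, counted from the reactant at its lowest located minimum, by 0.2 kcal/mol, which counts as about the same. What about acetonitrile? There, going from the gas phase to a conductor-like polarizable continuum model of acetonitrile at B3LYP-D3(BJ)/def2-SVP, in electronic energy, moves the barrier, counted from the reactant at its lowest located minimum, by 0.3 kcal/mol, which counts as about the same. And to finish, going from the gas phase to the SMD (solvation model based on density) continuum model of acetonitrile at B3LYP-D3(BJ)/def2-SVP, in electronic energy, moves the barrier, counted from the reactant at its lowest located minimum, by 0.4 kcal/mol, which counts as about the same.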